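Start at the reactant end of the path and read the drawing with me: `C/[N+:3]([CH2-:7])=[CH:4]/c1ccc([N+](=O)[O-])cc1.Br[C:8]#[CH:5]>>C[N:3]1[CH2:7][C:8](Br)=[CH:5][C@@H:4]1c1ccc([N+](=O)[O-])cc1`. The step drawn here, read from left to right, is a 1,3-dipolar cycloaddition of an azomethine ylide to an alkyne.

Take the first partner on the left. N3 carries a methyl group and a formal positive charge. It is bonded to C7, a methylene end with a formal negative charge, and it is double-bonded to C4. C4 holds one hydrogen and a benzene ring, and that ring carries a nitro group in the para position. Now take the second partner. It has two carbons, C8 and C5, joined by a triple bond. C8 holds the bromine and C5 holds a hydrogen.

Next look at the right-hand side. The product as drawn holds a new five-membered ring. Walk round it and you pass N3, C7, C8, C5 and C4. You will find the methyl group still on N3, the bromine still on C8 and the benzene ring still on C4. C5 and C8 now share a double bond, and N3 and C4 a single bond. Compare the two sides and you can name the two bonds that have to form: C4-C5 and C7-C8. What the drawing leaves open is where the transition state lies and how high the barrier stands.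

Now the calculation comes in. For everything from here on, the level is B3LYP-D3(BJ)/def2-SVP in the gas phase, the energies are given in electronic energy and a barrier is counted from the complex of the two partners, unless something else is named. By bond order is meant the Wiberg bond order in the IAO basis.

Where does the transition state lie? The transition state comes at 23% of the stretch of the path in which the bonds change. Put your eye on C4, C5, C7 and C8 at that spot. 23% of the way along the stretch of the path in which the bonds change, the electronic energy at B3LYP-D3(BJ)/def2-SVP in the gas phase lies 5.4 kcal/mol above the complex of the two partners; C4-C5 measures 2.60 Å (bond order 0.16), C7-C8 measures 2.40 Å (0.22).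

How high is the barrier? The calculation gives a barrier of 5.4 kcal/mol in electronic energy above the complex of the two partners at B3LYP-D3(BJ)/def2-SVP in the gas phase. Beside it stands a barrier of 6.0 kcal/mol in electronic energy above the complex of the two partners at ωB97M-V/def2-TZVP//B3LYP-D3(BJ)/def2-SVP in the gas phase.

And how do you class this transition state? Judged by how far the bond changes have come at the transition state, 18% on average (under 40% early, over 60% late), the transition state is early; the per cent of the stretch says where it lies on the way, which is another measure. The path runs in one stage.

Now look once more at C4-C5 and C7-C8. 97% of the way along the stretch of the path in which the bonds change, the electronic energy at B3LYP-D3(BJ)/def2-SVP in the gas phase lies 59.3 kcal/mol below the complex of the two partners; C4-C5 measures 1.70 Å (bond order 0.89), C7-C8 measures 1.53 Å (0.99). From the point at 97% of that stretch the energy has 19.4 kcal/mol yet to fall to the minimum at the product end of the path. For the step as a whole you get a -78.7 kcal/mol reaction energy in electronic energy between the minima at the two ends of the path at B3LYP-D3(BJ)/def2-SVP in the gas phase.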